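In `C[C:2]1=[C:5](c2ccco2)[CH2:7][CH:6]=[CH:9][CH2:1]1>>C[c:2]1[c:5](-c2ccco2)[cH:7][cH:6][cH:9][cH:1]1.[H][H]`, a methyl group stands on C2 and a furan ring, bound through the carbon next to its oxygen, stands on C5; C2 is bonded to the reacting carbon C1, and C5 to the reacting carbon C7. As drawn, from left to right, this step is a loss of dihydrogen from a cyclohexa-1,4-diene to an arene. The reactant is a six-membered carbon ring with two drawn double bonds, C5-C2 and C9-C6. C1 and C7 are its two methylene carbons, and each is bonded to one end of both double bonds: C1 to C2 and C9, C7 to C5 and C6. H1 is one of the two hydrogens on C1, and H7 one of the two on C7. The H7-C7 and C1-H1 bonds break, and H7-H1 forms, which gives dihydrogen, `[H][H]`. C7-C5, C7-C6, C2-C1 and C1-C9 gain double-bond character. The six ring carbons make up the benzene ring of the arene `Cc1ccccc1-c1ccco1`. Every barrier here is an electronic energy at B3LYP-D3(BJ)/def2-SVP; each barrier stands above the reactant at its lowest located minimum; the geometries are those optimised in the gas phase, and a solvent model enters by single-point energies on them. The barrier of this step is 45.9 kcal/mol in the gas phase, 45.5 kcal/mol in a conductor-like polarizable continuum model of acetonitrile: a change of -0.4 kcal/mol. In the class as counted, 117 steps, the shift of the barrier has -0.3 kcal/mol as its median and -0.5 kcal/mol to -0.1 kcal/mol as the span of eight in ten; this step is one of the counted; it lies within that span. As for a further step of this class, the estimate of the barrier in the conductor-like model of acetonitrile is the value in the gas phase less 0.3 kcal/mol; the margin that goes with the estimate is 0.2 kcal/mol, the span's greatest distance from the median; the margin takes up the spread of the shift: how near a continuum model comes to a real solvent is another matter; more than half of the median shift is margin here (0.2 kcal/mol of 0.3 kcal/mol): the direction carries to a further step, the size much less so. On the present step 45.9 kcal/mol less 0.3 kcal/mol comes out at 45.6 kcal/mol, and the calculation in the conductor-like model of acetonitrile has 45.5 kcal/mol, and that leaves 0.1 kcal/mol, inside the margin; without the 0.3 kcal/mol of the rule the gap is 0.4 kcal/mol.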